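`C/[C:15](=[N:10]/[CH:7]=O)[CH2:4]N>>C/[C:15]([N:10]=[C:7]=O)=[CH:4]/N.[H][H]` is the first reaction, and `N[CH:8]1[CH2:11][NH:3][N:5](O)[CH2:1]1>>O/[N:5]=[NH+:3]/[CH2-:11].N[CH:8]=[CH2:1]` is the second reaction. How does the barrier for the elimination of a hydrogen molecule from an open-chain formyl imine stand against the barrier for the splitting of a saturated five-membered ring into two fragments, in electronic energy and in free energy, and how much does the gap between the two move from the one kind to the other?

The first reaction starts from one open-chain molecule, `C/[C:15](=[N:10]/[CH:7]=O)[CH2:4]N`. Its middle atom is the carbon C15, which carries a methyl group, is doubly bonded to the nitrogen N10 and is singly bonded to the carbon C4. C4 is a methylene carbon that bears an amino group; one of its two hydrogens is H4. N10 is bonded on its other side to C7, the carbon of a formyl group, which carries a doubly bonded oxygen and the hydrogen H7. The molecule is an imine with a formyl group on its nitrogen and a primary amine one carbon away from the imine carbon. The drawing shows eight bonds to hydrogen: three in the methyl group, two on C4, two in the amino group and one on C7. Two bonds break: C4-H4 is lost at the methylene carbon and C7-H7 is lost at the formyl carbon. One bond forms: H7-H4 is the new bond of the hydrogen molecule. The skeleton between the two carbons is redrawn in the same step: C4-C15 rises to a double bond, C15-N10 drops to a single bond, and C7-N10 rises to a double bond. The atoms H4, C4, C15, N10, C7 and H7 are the reacting atoms, and at the saddle point they form a ring of six. Two products stand at the end, `C/[C:15]([N:10]=[C:7]=O)=[CH:4]/N` and `[H][H]`. The organic product has on C15 an isocyanate group, built from N10, C7 and the oxygen, and a carbon-carbon double bond whose other end, C4, keeps the amino group and one hydrogen. The isocyanate group, the enamine unit and the hydrogen molecule are new; the imine double bond, the formyl hydrogen and the methylene group are gone.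

The second reaction also starts from one molecule, `N[CH:8]1[CH2:11][NH:3][N:5](O)[CH2:1]1`. It is a saturated ring of five atoms, in the sequence C8, C11, N3, N5 and C1, with C1 bonded back to C8. C8 bears an amino group and one hydrogen, C11 and C1 are methylene groups, N3 carries one hydrogen, and N5 carries a hydroxyl group. Two neighbouring nitrogens stand in the ring, and every ring bond is drawn single. The drawing shows nine bonds to hydrogen: two in the amino group, one on C8, two each on C11 and C1, one on N3 and one in the hydroxyl group. Two ring bonds break: C8-C11 is lost and C1-N5 is lost. Of the three ring bonds that remain, C8-C1 rises to a double bond and N5-N3 rises to a double bond; the third, between a methylene carbon and the nitrogen that carries hydrogen, is drawn single on both sides. The five ring atoms are the reacting atoms, and at the saddle point they form a ring of five. The products are `O/[N:5]=[NH+:3]/[CH2-:11]` and `N[CH:8]=[CH2:1]`. The former is a chain of C11, N3 and N5 with the hydroxyl group on N5, a formal positive charge on N3 and a formal negative charge on C11; the latter is ethene with an amino group on C8. All nine bonds to hydrogen of the ring compound are found again in the two fragments.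

Side by side, the drawings show several likenesses. Each reactant holds carbon, nitrogen, oxygen and hydrogen only, each bears a primary amino group on a saturated carbon, and each gives an amino-substituted carbon-carbon double bond in one of its products. In each, two bonds break, and double bonds appear where single bonds stood. The differences are several too. One reactant is an open chain with two double bonds, the other a ring with single bonds throughout. One loop of reacting atoms has six members, two of them hydrogens; the other has five members, all carbon or nitrogen, and is the ring of the reactant itself. One reaction makes a new bond, the other only parts and redraws old ones. One gives two products free of formal charges, the other gives a fragment drawn with a pair of opposite formal charges. Read off the two drawings, in the first reaction a hydrogen is among the atoms whose bonds form or break, in the second reaction none is; both start from one molecule and end as more than one.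

The level is ωB97M-V/def2-TZVP on geometries from B3LYP-D3(BJ)/def2-SVP in the gas phase throughout; each barrier is counted from the minimum at the reactant end of the path. Zero-point and thermal terms come from a frequency calculation at B3LYP-D3(BJ)/def2-SVP, at 298.15 K. The barrier of the first reaction, kind by kind, in kcal/mol: 54.4 (electronic energy), 48.8 (with zero-point energy), 48.5 (enthalpy), 48.9 (free energy, harmonic, 1 atm), 49.0 (free energy, low modes after Grimme, 1 M). The barrier of the second reaction, kind by kind, in kcal/mol: 57.4 (electronic energy), 53.1 (with zero-point energy), 53.9 (enthalpy), 52.4 (free energy, harmonic, 1 atm), 52.4 (free energy, low modes after Grimme, 1 M). A move of the standard state from 1 atm to 1 M changes neither free-energy barrier: one species goes in and one saddle point comes out in each reaction. What is left of the last step once the standard state is set aside, +0.1 in the first reaction and 0.0 kcal/mol in the second, is the low modes' treatment after Grimme.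

For the open-chain imine and for the ring in turn, adding zero-point energy moves the first reaction's barrier by -5.6 and the second reaction's by -4.3 kcal/mol: the first reaction's step is the lower by 1.3 kcal/mol. Eight bonds to hydrogen stand in the drawn formyl imine and nine in the drawn ring, and above 2,500 cm-1 the first reaction has eight modes in the reactant and six at the saddle point, the second nine and nine; in both the first count equals the number of bonds to hydrogen atoms; in the first reaction two bonds to hydrogen break, C4-H4 and C7-H7, and two such modes are missing at the saddle point; in the second reaction none breaks and none is missing. With C4-H4 and C7-H7 named among the bonds that break in the hydrogen elimination, the first reaction's zero-point step has -8.2 from the modes above 2,500 cm-1 and +2.6 kcal/mol from all other modes together, the second's +1.3 and -5.6 kcal/mol: the part of the modes above 2,500 cm-1 is the lower in the first reaction, by 9.5 kcal/mol. The hydrogen elimination stands here beside the ring splitting, and in this pair, as in 78 of 100 of its kind, the lower zero-point step is that of the reaction with a hydrogen among the atoms whose bonds form or break. The modes above 2,500 cm-1 are the stretches of the bonds to hydrogen; in the first reaction the two bonds to hydrogen that break have no such stretch at the saddle point, and these stretches' zero-point energy comes off the barrier. For the formyl imine, whose two departing hydrogens both come from carbon, -5.6 kcal/mol is the first reaction's zero-point step; the 184 reactions from one molecule, where two hydrogens leave carbon as a hydrogen molecule, have a median of -6.3, with the first tenth at -7.2 and the last at -5.0 kcal/mol: it lies between the two tenths. In the ring splitting, where the five ring atoms are the reacting atoms, among the 206 reactions from one molecule with no hydrogen among the atoms whose bonds form or break, whose changing bonds close a ring of five, the zero-point step has a median of -2.5 and its first and last tenth at -4.4 and -0.4 kcal/mol: the second reaction's, -4.3 kcal/mol, lies between these two tenths. Back to the opening question on the formyl imine and the ring: the first reaction's barrier less the second's is -3.0 kcal/mol in electronic energy and -3.4 kcal/mol in free energy (low modes after Grimme, 1 M): the gap moves by no more than 1.0 kcal/mol.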